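Start with the ring of six atoms in which the bonds change, and read it off the reaction as drawn: `N#Cc1ccc(/[CH:5]=[CH:3]\[CH2:9][O:4][C:1]#[N:6])cc1>>N#Cc1ccc([C@@H:5]([N:6]=[C:1]=[O:4])[CH:3]=[CH2:9])cc1`. Walk round it with me: C5, C3, C9, O4, C1, N6, and back to C5. The step drawn here, read from left to right, is a [3,3]-sigmatropic rearrangement of an allylic cyanate or thiocyanate to an isocyanate or isothiocyanate.

Take the left side of the drawing. C5 carries a benzene ring, and that ring holds a cyano group at the opposite ring position. C5 is double-bonded to C3. C3 is joined to C9, C9 holds O4, O4 holds C1, and C1 is triply bonded to N6. So you have an open chain of six atoms with C5 and N6 as its two ends.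

Now the right side. N6-C5 forms, and O4-C9 breaks. C9-C3 rises to a double bond, and C3-C5 drops to a single bond. C1-O4 rises to a double bond, while N6-C1 goes from a triple bond to a double bond. You can check this on the product: C5 now carries N6, the benzene ring and C3, O4 is bound to C1 alone, and C9 is a methylene end on C3. The cyano group on the benzene ring is drawn alike on both sides.

Two conventions for what comes next. Here, unless something else is named, an energy here is an electronic energy at B3LYP-D3(BJ)/def2-SVP in the gas phase and a barrier is counted from the minimum at the reactant end of the path. Also, the bond orders are of Wiberg's kind, in the IAO basis.

Keep your eye on the pairs N6-C5 and O4-C9. The point at 1% of the stretch of the path in which the bonds change has an electronic energy at B3LYP-D3(BJ)/def2-SVP in the gas phase of 6.4 kcal/mol above the minimum at the reactant end of the path, with 2.81 Å for N6-C5 (bond order 0.02), 1.57 Å for O4-C9 (0.76).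

Where on this stretch does the transition state lie? The transition state is reached at 29% of the stretch of the path in which the bonds change.

How high is the barrier? The calculation finds a barrier that comes to 13.7 kcal/mol above the minimum at the reactant end of the path, in electronic energy at B3LYP-D3(BJ)/def2-SVP in the gas phase. Beside it stands a barrier that comes to 19.2 kcal/mol above the minimum at the reactant end of the path, in electronic energy at ωB97M-V/def2-TZVP//B3LYP-D3(BJ)/def2-SVP in the gas phase.

And how far have the two bonds moved at that saddle point? At the transition state the two forming and breaking bonds stand, on average, at 38% of their change in bond order; under 40% counts as early and over 60% as late, so it is early; the per cent of the stretch measures something else, the place on the way.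

Do N6-C5 and O4-C9 change together, or one after the other? Along the path N6-C5 lags behind O4-C9. Here are the two marks to compare: O4-C9 is half changed at 23% of the stretch of the path in which the bonds change, and N6-C5 is half changed at 64% of that stretch. Along the path the bonds change in one stage.

Now come back to the pairs N6-C5 and O4-C9. The point at 51% of the stretch of the path in which the bonds change has an electronic energy at B3LYP-D3(BJ)/def2-SVP in the gas phase of 10.5 kcal/mol above the minimum at the reactant end of the path, with 2.24 Å for N6-C5 (bond order 0.33), 2.35 Å for O4-C9 (0.14). From the point at 51% of that stretch the energy has 39.5 kcal/mol yet to fall to the minimum at the product end of the path. The step as a whole comes with a -29.0 kcal/mol reaction energy between the minima at the two ends of the path, in electronic energy at B3LYP-D3(BJ)/def2-SVP in the gas phase.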